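`C[Se@:9](=[O:6])[C:5](C)(C)[CH2:1]C1CCC1`

Look at what hangs on the selenium. Se9 carries a methyl group, the oxygen O6 on a double bond, and the carbon C5. C5 has no hydrogen of its own: besides Se9 it holds two methyl groups and C1. C1 is the neighbouring carbon, a methylene carbon with a cyclobutyl group and two hydrogens, and one of those hydrogens is named H1. So the hydrogen marked for a move sits next door to the carbon that bears the selenium. Here is the step as drawn: `C[Se@:9](=[O:6])[C:5](C)(C)[CH2:1]C1CCC1>>C[Se:9][OH:6].C[C:5](C)=[CH:1]C1CCC1`.

The step drawn here, read from left to right, is a selenoxide syn elimination.

Reading the two sides against each other gives the list of changes. The new bond is H1-O6. H1-C1 breaks and C5-Se9 breaks, so the selenium leaves with O6 and its methyl group, and O6 now carries the former H1. O6-Se9 drops to a single bond, C1-C5 rises to a double bond, and that alkene keeps the two methyl groups on C5 and the cyclobutyl group on C1. What the drawing leaves open is how high the climb is and where along the way it peaks.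

Unless the sentence names something else, read every energy as electronic energy at B3LYP-D3(BJ)/def2-SVP in the gas phase and every barrier as measured from the minimum at the reactant end of the path. By bond order is meant the Wiberg bond order in the IAO basis, by charge the IAO charge.

Keep an eye on three bonds: H1-O6, H1-C1 and C5-Se9. 1% into the stretch of the path in which the bonds change, the electronic energy at B3LYP-D3(BJ)/def2-SVP in the gas phase stands at 4.1 kcal/mol above the minimum at the reactant end of the path; H1-O6 is 1.97 Å long (bond order 0.06), H1-C1 is 1.11 Å long (0.88), C5-Se9 is 2.20 Å long (0.72).

Where along the path does the top of the climb come? The transition state comes at 53% of the stretch of the path in which the bonds change. How high does that transition state stand? The calculation gives a 14.6 kcal/mol barrier above the minimum at the reactant end of the path, in electronic energy at B3LYP-D3(BJ)/def2-SVP in the gas phase. Beside it stands a 23.0 kcal/mol barrier above the minimum at the reactant end of the path, in electronic energy at ωB97M-V/def2-TZVP//B3LYP-D3(BJ)/def2-SVP in the gas phase.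

Back to the same three labels, H1-O6, H1-C1 and C5-Se9, at that transition state. 53% into the stretch of the path in which the bonds change, the electronic energy at B3LYP-D3(BJ)/def2-SVP in the gas phase stands at 14.6 kcal/mol above the minimum at the reactant end of the path; H1-O6 is 1.34 Å long (bond order 0.35), H1-C1 is 1.28 Å long (0.53), C5-Se9 is 2.57 Å long (0.39).

The point at 53% of that stretch is not the path's end: its energy stands 26.4 kcal/mol above the minimum at the product end of the path. The step as a whole comes out at a -11.8 kcal/mol reaction energy between the minima at the two ends of the path, in electronic energy at B3LYP-D3(BJ)/def2-SVP in the gas phase.

Do H1-C1 and H1-O6 change one after the other, or side by side? Along the path H1-C1 and H1-O6 change together. And at the transition state, has one of those two come further than the other? At the transition state, H1-C1 and H1-O6 are about equally far along. What about all three drawn bonds, how far have they got by the transition state? The three forming and breaking bonds have made 45% of their change in bond order at the transition state, on average: by that measure (under 40% early, over 60% late) it is central; where it lies on the way, in per cent of the stretch, is another measure.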